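Student: When people quote "the barrier" of a step like this one, which number do they mean?

Tutor: Start with the bonds to be made and broken in `CO[B:4](OC)[C@@H:9]1[CH:3]=[CH:6][C:1](C#N)=[CH:8]1>>CO[B:4](OC)[C@H:3]1[CH:9]=[CH:8][C:1](C#N)=[CH:6]1`: B4-C3 forms and B4-C9 breaks. The boron atom, with its two methoxy groups, passes from C9 to the neighbouring ring atom C3. The ring has five members, and a cyano group stands on it. Around that ring, C9-C8 rises to a double bond and C6-C1 rises to a double bond, while C3-C6 drops to a single bond and C1-C8 drops to a single bond.

The step drawn here, read from left to right, is a [1,5]-sigmatropic shift of a boryl group around a cyclopentadiene ring.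

The two sides of this step are mirror images of one molecule, which a drawing without stereo marks does not show: the step is degenerate.

What is open? How high does the saddle point stand above the reactant? How far does that height move from one kind of energy to the next? And where does the count begin?

For a start, unless the sentence names something else, read every energy as electronic energy at ωB97M-V/def2-TZVP on geometries from B3LYP-D3(BJ)/def2-SVP in the gas phase and every barrier as measured from the reactant at its lowest located minimum. Bare electronic energy is the bottom rung of the ladder, and there the step has a 13.6 kcal/mol barrier in electronic energy above the reactant at its lowest located minimum at ωB97M-V/def2-TZVP//B3LYP-D3(BJ)/def2-SVP in the gas phase. Zero-point energy is the next rung, with a 12.8 kcal/mol barrier in electronic energy with zero-point energy above the reactant at its lowest located minimum at ωB97M-V/def2-TZVP//B3LYP-D3(BJ)/def2-SVP in the gas phase. Enthalpy comes after it, and the calculation reports a 12.4 kcal/mol barrier in enthalpy above the reactant at its lowest located minimum at ωB97M-V/def2-TZVP//B3LYP-D3(BJ)/def2-SVP in the gas phase. Seen as a shift, the barrier, counted from the reactant at its lowest located minimum, falls by 1.2 kcal/mol when enthalpy takes the place of electronic energy at B3LYP-D3(BJ)/def2-SVP in the gas phase. Free energy then gives a 13.6 kcal/mol barrier in free energy (harmonic, 1 atm) above the reactant at its lowest located minimum at ωB97M-V/def2-TZVP//B3LYP-D3(BJ)/def2-SVP in the gas phase. The treatment of the low modes is a further choice, and it brings a 13.3 kcal/mol barrier in free energy (low modes after Grimme, 1 atm) above the reactant at its lowest located minimum at ωB97M-V/def2-TZVP//B3LYP-D3(BJ)/def2-SVP in the gas phase. Seen as a shift again, the barrier, counted from the reactant at its lowest located minimum, moves by 0.3 kcal/mol when free energy (low modes after Grimme, 1 atm) takes the place of electronic energy at B3LYP-D3(BJ)/def2-SVP in the gas phase: the two values count as about the same.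

The standard state of a free energy is the fixed pressure or, for dissolved molecules, the fixed concentration to which every species is referred. Changing that reference, the harmonic treatment carries a 13.6 kcal/mol barrier in free energy (harmonic, 1 M) above the reactant at its lowest located minimum at ωB97M-V/def2-TZVP//B3LYP-D3(BJ)/def2-SVP in the gas phase. The treatment of the low modes carries a 13.3 kcal/mol barrier in free energy (low modes after Grimme, 1 M) above the reactant at its lowest located minimum at ωB97M-V/def2-TZVP//B3LYP-D3(BJ)/def2-SVP in the gas phase.

Now the starting point of the count. One molecule stands on each side of this step. The end of the path offers a starting point of its own, and from there the step has a 13.6 kcal/mol barrier in electronic energy above the minimum at the reactant end of the path at ωB97M-V/def2-TZVP//B3LYP-D3(BJ)/def2-SVP in the gas phase.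

Where does the step lead? The path closes with a 0.0 kcal/mol reaction energy in electronic energy between the minima at the two ends of the path at ωB97M-V/def2-TZVP//B3LYP-D3(BJ)/def2-SVP in the gas phase. The geometry level gives a 0.0 kcal/mol reaction energy in electronic energy between the minima at the two ends of the path at B3LYP-D3(BJ)/def2-SVP in the gas phase.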